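What can be read off the drawing before any number is asked for? The reactant `O=[C:6]1[CH2:8][CH2:2][C@@H:4]1O` is a ring of four carbons. C6 carries the carbonyl oxygen, C4 next to it carries the hydroxy group, and C2 and C8 are plain methylene groups. The products are `[CH2:8]=[CH2:2]` and `O=[C:6]=[CH:4]O`. Two ring bonds on opposite sides of the ring have to go: C4-C2 breaks, and C8-C6 breaks. C2-C8 rises to a double bond, and C4-C6 rises to a double bond. No atom is handed over, and the reacting atoms form a ring of four in the transition state.

What would one guess from that alone? The forecaster reasoned that a four-centre cleavage could not be symmetric, so that one bond should stretch while the other waits. It reasoned that opening C4-C2 would leave the odd electron or charge on C4, which it thought would be well supported by the hydroxy oxygen and the carbonyl carbon on either side. Opening C8-C6 would, in the forecaster's view, leave an acyl-type centre at C6 beside an unsubstituted methylene, which it judged the poorer choice. It therefore expected C4-C2 to go first and the path to run in two stages over a single saddle. The forecaster thought that the step would be strongly uphill, so that the transition state should be late. The forecaster held that the event would be close to a homolysis of a carbon-carbon bond, and it expected the barrier to be high accordingly.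

To test any of this, conventions are needed. On the energies: unless something else is named, an energy here is an electronic energy at B3LYP-D3(BJ)/def2-SVP in the gas phase, and a barrier is counted from the minimum at the reactant end of the path. On the bonds: the bond orders are of Wiberg's kind, in the IAO basis.

Where do the two ring bonds stand at the start of the stretch? The calculation gives this much: at 1% of the stretch of the path in which the bonds change the electronic energy at B3LYP-D3(BJ)/def2-SVP in the gas phase is 9.4 kcal/mol above the minimum at the reactant end of the path, with C4-C2 at 1.72 Å (bond order 0.83), C8-C6 at 1.51 Å (0.97).

The next thing to look at is the top of the path, and again the two breaking bonds side by side. There, at 78% of that stretch the energy is 46.7 kcal/mol, with C4-C2 at 2.71 Å (bond order 0.12), C8-C6 at 2.05 Å (0.33). Which bond is further gone at that place? At the transition state, C4-C2 is further along than C8-C6.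

Does the sequence persist over the whole path? On the sequence: the blind forecast that C4-C2 would change before C8-C6 along the path holds: along the path C8-C6 lags behind C4-C2. How far apart do the two bonds lie? By the calculation, C4-C2 is half changed at 33% of the stretch of the path in which the bonds change, and C8-C6 is half changed at 72% of that stretch.

Does such a gap divide the path into separate parts? On the shape of the path: the blind forecast that the path would run in two stages does not hold: the path runs in one stage.

Where does the saddle lie among the bond changes? On its position: the forecast that the transition state would be late holds: judged by how far the bond changes have come, the transition state is late.

How high is the climb? The calculation gives a barrier of 46.7 kcal/mol in electronic energy above the minimum at the reactant end of the path at B3LYP-D3(BJ)/def2-SVP in the gas phase. A sceptic asks at once what a second method says on the same geometry, and it gives a barrier of 51.3 kcal/mol in electronic energy above the minimum at the reactant end of the path at ωB97M-V/def2-TZVP//B3LYP-D3(BJ)/def2-SVP in the gas phase. On the height of the path's own barrier: the blind forecast of 50.0 kcal/mol for the barrier in electronic energy above the minimum at the reactant end of the path at B3LYP-D3(BJ)/def2-SVP in the gas phase came out 3.3 kcal/mol too high.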